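At the reactant end of the path the two partners are still the molecules drawn on the left, and every bond stands as drawn there. The case under discussion is `COC(=O)[N:5]=[N+:6]=[N-:3].C[C:7]#[C:8]C1CCC1>>COC(=O)[n:5]1[n:6][n:3][c:8](C2CCC2)[c:7]1C`. The step drawn here, read from left to right, is a 1,3-dipolar cycloaddition of an azide to an alkyne. The azide is `COC(=O)[N:5]=[N+:6]=[N-:3]`: a chain of three nitrogens, N5, N6 and N3, attached through N5 to the carbonyl carbon of the ester group, with N3 as the terminal atom and formal charges on N6 and N3. The alkyne is `C[C:7]#[C:8]C1CCC1`: C7 carries a methyl group, C8 carries a cyclobutyl group, and C7-C8 is the triple bond between them. Read from the drawing, two bonds form, N5-C7 and N3-C8. The ring of the product `COC(=O)[n:5]1[n:6][n:3][c:8](C2CCC2)[c:7]1C` holds N5, N6, N3, C8 and C7, with the ester group on N5, the methyl group on C7 and the cyclobutyl group on C8. N5-N6 and N6-N3 belong to the azide chain on the left and to that ring on the right, and C7-C8 likewise passes from the alkyne into the ring. What remains open is the course of the path between these two drawings.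

Here the level is B3LYP-D3(BJ)/def2-SVP in the gas phase, energies are told in electronic energy and a barrier is measured from the complex of the two partners, save where something else is named. By bond order is meant the Wiberg bond order in the IAO basis. The atoms to look at on the climb are N5 with C7 and N3 with C8: the point at 24% of the stretch of the path in which the bonds change has an electronic energy at B3LYP-D3(BJ)/def2-SVP in the gas phase of 21.9 kcal/mol above the complex of the two partners, with 2.32 Å for N5-C7 (bond order 0.18), 2.22 Å for N3-C8 (0.24).

Where does the transition state lie on that stretch? The transition state is reached at 30% of the stretch of the path in which the bonds change. How far along is it by bond order? The two forming bonds have made 22% of their change in bond order at the transition state, on average: by that measure (under 40% early, over 60% late) it is early; where it lies on the way, in per cent of the stretch, is another measure. How high does it stand? The calculation places the saddle point at a barrier of 22.3 kcal/mol above the complex of the two partners, in electronic energy at B3LYP-D3(BJ)/def2-SVP in the gas phase, beside a barrier of 25.8 kcal/mol above the complex of the two partners, in electronic energy at ωB97M-V/def2-TZVP//B3LYP-D3(BJ)/def2-SVP in the gas phase. The path has a single stage.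

Past the saddle point, N5-C7 and N3-C8 are again the bonds to read: the point at 97% of the stretch of the path in which the bonds change has an electronic energy at B3LYP-D3(BJ)/def2-SVP in the gas phase of 31.7 kcal/mol below the complex of the two partners, with 1.52 Å for N5-C7 (bond order 1.07), 1.40 Å for N3-C8 (1.20). The point at 97% of that stretch is not the path's end: its energy stands 27.7 kcal/mol above the minimum at the product end of the path. The step has a reaction energy of -59.4 kcal/mol between the minima at the two ends of the path, in electronic energy at B3LYP-D3(BJ)/def2-SVP in the gas phase.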